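What sits at the reacting atoms, read straight off the drawing: `COC(=O)C[C:6]#[C:4][CH2:3][O:9][CH:2]=[CH2:8]>>COC(=O)C[C:6]([CH2:8][CH:2]=[O:9])=[C:4]=[CH2:3]`. As drawn, from left to right, this step is a propargyl Claisen-type [3,3]-sigmatropic rearrangement to an allene. The reactant is one open chain with no ring in it. At one end stands a methyl ester, and a methylene group links its carbonyl carbon to C6. C6 is one carbon of the triple bond C4-C6. The other alkyne carbon, C4, carries the methylene carbon C3, and C3 is bonded to the ether oxygen O9. On the far side of O9 is a vinyl group: C2 bears one hydrogen and is bonded to O9, and C8 is the terminal methylene carbon of the double bond C8-C2. The six reacting atoms are consecutive along the chain, in the sequence C6, C4, C3, O9, C2, C8. The two ends of that sequence, C6 and C8, are unbonded in the reactant. One bond forms and one breaks: C8-C6 forms and O9-C3 breaks. At the saddle point, the six reacting atoms form a ring of six. Four other bonds change in the same step: C2-O9 rises to a double bond, C8-C2 drops to a single bond, C3-C4 rises to a double bond, and C4-C6 drops to a double bond. The product is again an open chain, with a new aldehyde and a new allene. C2 is now the aldehyde carbon, with O9 as its carbonyl oxygen, and C8 is the methylene link from C2 to C6. C6 bears both that new arm and the ester arm and forms one end of the allene. C3 is the terminal methylene end of the allene, and C4 stands between them with no hydrogen. Barriers from the reactant at its lowest located minimum, in electronic energy, in the gas phase, on geometries optimised at B3LYP-D3(BJ)/def2-SVP. Between B3LYP-D3(BJ)/def2-SVP and ωB97M-V/def2-TZVP this step's barrier moves by +4.5 kcal/mol: from 27.2 kcal/mol to 31.7 kcal/mol. That move has a median of +4.7 kcal/mol in its class (112 steps computed alike) and runs from +4.0 kcal/mol to +6.5 kcal/mol in eight of ten: this step lies inside that span. The barrier at B3LYP-D3(BJ)/def2-SVP with the class's median added came within 1.8 kcal/mol of the barrier at ωB97M-V/def2-TZVP in eight of ten or more of these steps: allow for as much on a next step of the class. On this step itself 27.2 kcal/mol with the median added gives 31.9 kcal/mol, 0.2 kcal/mol from the 31.7 kcal/mol at ωB97M-V/def2-TZVP: within that allowance.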